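`[H]/N=[C:2](\C)[N+:7]([O-:9])=[C:1]=C`

C1-C2 has to form and C2-N7 has to break. That is the core of it. I read it off the labelled reaction, `[H]/N=[C:2](\C)[N+:7]([O-:9])=[C:1]=C>>[H]/N=[C:2](\C)[C:1](=C)[N:7]=[O:9]`.

In the reactant `[H]/N=[C:2](\C)[N+:7]([O-:9])=[C:1]=C`, C2 is the imine carbon. It carries a methyl group and it is bonded to N7. N7 bears the formal positive charge, O9 the formal negative one. N7 is also double-bonded to C1, and C1 is double-bonded to a terminal methylene carbon. C2 and C1 are both attached to N7, so the imine carbon only has to move from N7 to the neighbouring atom.

I follow the other bonds as drawn. C1-N7 drops to a single bond. N7-O9 rises to a double bond. The formal charges are gone in the product `[H]/N=[C:2](\C)[C:1](=C)[N:7]=[O:9]`. C1 keeps its methylene group and now holds both C2 and the nitroso nitrogen.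

At the saddle point the reacting atoms form a ring of three atoms: C1, C2 and N7. I commit to that shape and move on.

The saddle point and the minima on both sides were optimised at B3LYP-D3(BJ)/def2-SVP. The other levels are single points on those geometries. Now I need a convention for energies: energies are given in electronic energy at B3LYP-D3(BJ)/def2-SVP in the gas phase, unless something else is named, and a barrier is counted from the minimum at the reactant end of the path.

What is open? How high is the barrier for this shift of C2? How many kilocalories does the number move when the dispersion term is left out? And which way does it move at the other level with the other basis set?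

Shifts come before barriers. I begin with the dispersion term: at B3LYP-D3(BJ)/def2-SVP, in electronic energy, the D3(BJ) dispersion term moves the barrier, counted from the minimum at the reactant end of the path, by 0.2 kcal/mol, which counts as about the same. Next is the change of level: set against B3LYP-D3(BJ)/def2-SVP, M06-2X/def2-TZVP//B3LYP-D3(BJ)/def2-SVP raises the barrier, counted from the minimum at the reactant end of the path, by 1.9 kcal/mol, both in electronic energy in the gas phase.

Now the reaction energies, in the same order of levels. The geometry's own level yields a -20.0 kcal/mol reaction energy in electronic energy between the minima at the two ends of the path at B3LYP-D3(BJ)/def2-SVP in the gas phase. Leaving the dispersion term out, I get a -19.0 kcal/mol reaction energy in electronic energy between the minima at the two ends of the path at B3LYP/def2-SVP//B3LYP-D3(BJ)/def2-SVP in the gas phase. The third level has a -19.6 kcal/mol reaction energy in electronic energy between the minima at the two ends of the path at M06-2X/def2-TZVP//B3LYP-D3(BJ)/def2-SVP in the gas phase.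

That leaves the barriers themselves. In the calculation, on the geometries optimised at B3LYP-D3(BJ)/def2-SVP, the saddle point's and those of the minima on both sides, the barrier in electronic energy above the minimum at the reactant end of the path in the gas phase comes to 40.0 kcal/mol at B3LYP-D3(BJ)/def2-SVP, 40.2 kcal/mol at B3LYP/def2-SVP and 41.9 kcal/mol at M06-2X/def2-TZVP.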